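Look at the two carbons in the middle of this molecule and read off what flanks them: an ethoxy group on one, a dimethylamino group on the other. Here is the reaction as drawn: `CCO[CH2:9][C:8][N:3](C)C>>CCO/[CH:9]=[CH:8]/[N:3](C)C`. As drawn, from left to right, this step is a 1,2-shift of hydrogen in a singlet carbene.

Start with the reactant, `CCO[CH2:9][C:8][N:3](C)C`, and walk along its chain. What does C9 carry? It has four neighbours: the oxygen of the ethoxy group, C8, and two hydrogens, one of which is named H9. And what about C8? As drawn, it has just two neighbours, C9 and N3, and carries no hydrogen at all. This is the carbene carbon. N3 carries two methyl groups besides C8, and so it has no hydrogen to offer. The ethoxy oxygen and N3 therefore stand on neighbouring carbons, one on each reacting atom.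

Now, which bonds change, and between which atoms? H9-C9 breaks. H9-C8 forms. You can see that H9 needs to pass only from C9 to the atom right next to it. C9-C8 rises to a double bond. What stays as it was? The ethyl group on the oxygen and the two methyl groups on N3 keep their connections in the drawing.

That brings you to the product, `CCO/[CH:9]=[CH:8]/[N:3](C)C`. New in it are the double bond C9-C8 and the bond H9-C8. C9 now bears the ethoxy group and one hydrogen, while C8 bears the former H9 and the dimethylamino group.

Both barriers are electronic energies in the gas phase, counted from the reactant at its lowest located minimum, on geometries from B3LYP-D3(BJ)/def2-SVP. This step's barrier is 27.7 kcal/mol at B3LYP-D3(BJ)/def2-SVP and 28.8 kcal/mol at ωB97M-V/def2-TZVP: it moves by +1.1 kcal/mol. That move has a median of +0.8 kcal/mol in its class (117 steps computed alike) and runs from -0.7 kcal/mol to +2.2 kcal/mol in eight of ten: this step lies inside that span. A next step of this class computed alike: its barrier at B3LYP-D3(BJ)/def2-SVP plus the class's median, give or take 1.5 kcal/mol, is what to expect at ωB97M-V/def2-TZVP: it held in eight of ten or more of these steps. On this step itself 27.7 kcal/mol with the median added gives 28.5 kcal/mol, 0.3 kcal/mol from the 28.8 kcal/mol at ωB97M-V/def2-TZVP: within that allowance; taken as it is, the barrier at B3LYP-D3(BJ)/def2-SVP misses that at ωB97M-V/def2-TZVP by 1.1 kcal/mol; this step is one of the 117 steps counted.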